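`N#C/[CH:6]=[CH:8]/[CH2:3][Si:2](F)(F)F>>N#C[C@@H:6]([CH:8]=[CH2:3])[Si:2](F)(F)F`

`FC(F)(F)c1cccc(/[CH:6]=[CH:8]/[CH2:3][Si:2](F)(F)F)c1>>FC(F)(F)c1cccc([C@@H:6]([CH:8]=[CH2:3])[Si:2](F)(F)F)c1`

Taken from left to right as drawn, the one reaction is a 1,3-silyl shift of an allylsilane and so is the other.

The single change between the two structures is the group on C6: a cyano group in the cyano member, a 3-(trifluoromethyl)phenyl group in the 3-(trifluoromethyl)phenyl member. On the left-hand side of each reaction stands an open chain of three carbons, C6, C8 and C3, with a double bond between C6 and C8, drawn trans. Its methylene end C3 carries Si2, a silicon atom bearing three fluorine atoms, and C6 carries one hydrogen and the varied group. On the right-hand side of each reaction, Si2 stands on C6, and C3 is the methylene end of a vinyl group attached to C6 through C8. In both members the new bond is Si2-C6 and the bond that is lost is Si2-C3. C3-C8 rises to a double bond, and C8-C6 drops to a single bond. C6 now bears four different substituents and is drawn as a stereocentre.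

The varied group stands on C6 on both sides, directly on an atom whose bonds change. In the cyano member, the cyano carbon is the atom bonded to C6. In the 3-(trifluoromethyl)phenyl member, a ring carbon is bonded to C6, and the trifluoromethyl group stands further off, at the meta position of that ring.

The same structures, those optimised at B3LYP-D3(BJ)/def2-SVP, are used at both levels; for both members the reaction energy is taken between the reactant and the product, each at its lowest located minimum, right-hand side less left-hand side; the reaction energies compared are electronic ones, for the gas phase; which member has the lower, that is the more negative, reaction energy is said only for differences above 1.0 kcal/mol.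

The cyano member has a reaction energy of 7.3 kcal/mol at B3LYP-D3(BJ)/def2-SVP, the 3-(trifluoromethyl)phenyl member one of 6.0 kcal/mol; the two differ by 1.3 kcal/mol, with the 3-(trifluoromethyl)phenyl member the lower.

The reaction energies at B3LYP-D3(BJ)/def2-TZVP are 7.7 kcal/mol (the cyano member) and 7.1 kcal/mol (the 3-(trifluoromethyl)phenyl member); neither is named as the lower, since 0.6 kcal/mol is too close to call.

Run the 3-(trifluoromethyl)phenyl member's reaction forwards and the cyano member's backwards, on paper: the energy of that exchange is the 3-(trifluoromethyl)phenyl member's reaction energy less the cyano member's.

On going from B3LYP-D3(BJ)/def2-SVP to B3LYP-D3(BJ)/def2-TZVP the reaction energy of the cyano member shifts by +0.4 kcal/mol, the one of the 3-(trifluoromethyl)phenyl member by +1.1 kcal/mol; the difference was -1.3 kcal/mol and becomes -0.6 kcal/mol: a change of 0.7 kcal/mol.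

The count for this class covers 245 pairs built from 186 reactions: a pair's difference changes by a median of 0.4 kcal/mol, against 0.5 kcal/mol for a reaction energy alone, both as sizes; in eight pairs out of ten the change is 0.8 kcal/mol or less; ranking is possible at B3LYP-D3(BJ)/def2-SVP for 137 pairs: at B3LYP-D3(BJ)/def2-TZVP the ranking comes out the same in 110, opposite in none, too close to call in 27; this pair is part of that count.

On a further pair from this class, the difference at B3LYP-D3(BJ)/def2-TZVP can be put equal to the one at B3LYP-D3(BJ)/def2-SVP, a rule that is off by 0.8 kcal/mol or less eight times out of ten; the ranking is kept in 110 of 137 ranked pairs; the 0.4 kcal/mol of a difference compares with 0.5 kcal/mol for a reaction energy on its own: larger, though not double; agreement between the two settings is counted; the accuracy of either level is a separate matter.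

In this pair the difference changes by 0.7 kcal/mol, within the rule's 0.8 kcal/mol; the ranking that can be given at B3LYP-D3(BJ)/def2-SVP, with the 3-(trifluoromethyl)phenyl member lower, is too close to call at B3LYP-D3(BJ)/def2-TZVP.

How often such an estimate holds was counted on some computed cases of the class; for further cases it may hold less often.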